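At one end of the open chain in `O=[C:2]=[CH:5]/[CH:7]=[C:8](/C1OCCO1)[CH:9]=[CH2:4]>>O=[C:2]1[CH2:4][CH:9]=[C:8](C2OCCO2)[CH:7]=[CH:5]1` stands C2, the central carbon of a ketene group, double-bonded to oxygen and to C5; at the other end stands C4, a methylene carbon double-bonded to C9. As drawn, from left to right, this step is a six-electron ring closure of a dienylketene to a cyclohexa-2,4-dienone. C2 carries no hydrogen, and C5, its neighbour in the chain, carries one. C4 carries two hydrogens, and C9, its neighbour, carries one. The one substituent on the chain is a dioxolane ring, a five-membered ring with two oxygens, joined through the carbon between those oxygens to C8, the atom next to C9. Between C5 and C8 lies C7, which carries one hydrogen. The new bond C2-C4 forms between the two chain ends. C2-C5, C7-C8 and C9-C4 each drop to a single bond, while C5-C7 and C8-C9 each rise to a double bond. The product holds a new six-membered carbon ring, in which C2 is a ketone carbon and C4 a ring methylene group. Geometries from B3LYP-D3(BJ)/def2-SVP; on them electronic energies in the gas phase, barriers from the reactant at its lowest located minimum. At B3LYP/def2-SVP this step's barrier is 12.1 kcal/mol, at B3LYP-D3(BJ)/def2-SVP 10.7 kcal/mol: a move by -1.4 kcal/mol. Eight of ten of the 115 steps of its class computed alike show a move between -3.6 kcal/mol and -1.0 kcal/mol, with a median of -2.0 kcal/mol: this step lies inside that span. For a next step of this class computed alike, add the class's median to its barrier at B3LYP/def2-SVP and allow 1.6 kcal/mol either way for the barrier at B3LYP-D3(BJ)/def2-SVP: in the class itself that held for eight of ten or more of the steps. If nothing is added, this step's barrier at B3LYP/def2-SVP is 1.4 kcal/mol off the one at B3LYP-D3(BJ)/def2-SVP; the class's median added gives a sum of 10.1 kcal/mol, 0.6 kcal/mol away: within the allowance. This step is itself among the 115 steps counted.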